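Let us begin with what the forecaster could see, and what it could not. It had the two reactants, the product and the list of bonds that change, and it had not one number from the calculation. You get the same view now: `COC[N:4]=[N+:1]=[N-:6].C/[CH:2]=[CH:7]/C1OCCO1>>COC[N:4]1[N:1]=[N:6][C@@H:2](C)[C@@H:7]1C1OCCO1`.

The step drawn here, read from left to right, is a 1,3-dipolar cycloaddition of an azide to an alkene.

Partner A is `COC[N:4]=[N+:1]=[N-:6]`, which bears N1, N4 and N6, and partner B is `C/[CH:2]=[CH:7]/C1OCCO1`, which bears C2 and C7. Read the labels with me. In partner A the methoxymethyl group stands on N4, N1 is the middle nitrogen, and N6 is the terminal one. In partner B, C2 carries a methyl group, and C7 carries a five-membered ring with two oxygen atoms. Which bonds must form? N4-C7 forms and N6-C2 forms, and the product holds a new five-membered ring of three nitrogens and two carbons. C7-C2 drops to a single bond. N4-N1 drops to a single bond as well.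

What would you say from this alone? The forecaster reasoned that an azide meeting a plain alkene would face a large gap between the frontier orbitals. With such a gap the barrier should be high for a cycloaddition. And the lengths? The forecaster argued that N4-C7 should be the longer bond at the transition state because the substituted nitrogen meets the acetal-bearing carbon there. The terminal N6 should approach the methyl-bearing C2 more closely. How far along should the transition state stand? From the expected release of energy and the expected barrier the forecaster concluded that it would be central.

Now open the calculation. The optimised saddle point has a single imaginary frequency of 350i cm-1, and along the path the bonds change in one stage.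

Look at the two new bonds, one at a time. At the end with the substituted nitrogen, the structure shows an N4-C7 distance of 2.15 Å at the transition state. The forecast of 2.28 Å for N4-C7 proved 0.13 Å too long, which counts as a hit. At the other end of the forming ring, the calculation has an N6-C2 distance of 2.10 Å. The forecast of 2.16 Å for N6-C2 proved 0.06 Å too long, which counts as a hit. Set side by side, N6-C2 at the transition state, 2.10 Å, is shorter than N4-C7, 2.15 Å. For scale, the path ends with an N4-C7 distance of 1.46 Å at the product end of the path and an N6-C2 distance of 1.48 Å. You can also watch the motion across the saddle point: N4-C7 makes up 36% of the stretching of the two forming bonds in the imaginary mode, and N6-C2 makes up 64% of the stretching of the two forming bonds in the imaginary mode.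

How high is the climb? The setting, unless another is named: enthalpy, ωB97M-V/def2-TZVP//B3LYP-D3(BJ)/def2-SVP, the gas phase, with a barrier measured from the separated molecules. The calculation gives a barrier of 12.5 kcal/mol at B3LYP-D3(BJ)/def2-SVP in the gas phase, in electronic energy, above the separated molecules. Beside it stands a barrier of 20.6 kcal/mol at ωB97M-V/def2-TZVP//B3LYP-D3(BJ)/def2-SVP in the gas phase, in enthalpy, above the separated molecules. The blind forecast of 22.5 kcal/mol for the barrier in enthalpy above the separated molecules at ωB97M-V/def2-TZVP//B3LYP-D3(BJ)/def2-SVP in the gas phase proved 1.9 kcal/mol too high, which counts as a hit. Over the whole step, from one side of the arrow to the other, you have a reaction energy of -32.5 kcal/mol at ωB97M-V/def2-TZVP//B3LYP-D3(BJ)/def2-SVP in the gas phase, in enthalpy, between the separate, relaxed molecules of the two sides.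

What does it cost each molecule to take its shape at the saddle point? The electronic distortion energy of partner A at B3LYP-D3(BJ)/def2-SVP in the gas phase, 22.5 kcal/mol, is larger than that of partner B, 9.1 kcal/mol. Against that cost stands an electronic interaction energy of -19.2 kcal/mol between the two distorted partners at the transition state at B3LYP-D3(BJ)/def2-SVP in the gas phase.

Now look at the electrons. Bond orders are Wiberg bond orders in the IAO basis and charges are IAO charges, at B3LYP-D3(BJ)/def2-SVP. How much charge passes between the two molecules? Partner B has given up 0.08 e of charge at the transition state, and partner A has taken up 0.08 e of charge at the transition state.

Next, the bonds themselves. The two new ones show a bond order of 0.32 for N4-C7 at the transition state and a bond order of 0.38 for N6-C2. Beside them the calculation has a bond order of 1.42 for N4-N1, a bond order of 1.50 for C7-C2 and a bond order of 2.07 for N1-N6.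

How far have the new bonds come? N4-C7 stands at 32% of its change in bond order, and N6-C2 stands at 38% of its change in bond order. On average the two forming bonds stand at 35% of their change in bond order. As to the look of the saddle point, the blind forecast that the transition state would be central does not hold: this is an early transition state.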